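`[CH:1]#[N+:6][O-:8].CC(C)(C)[C:2](c1ncco1)=[S:3]`

Notes to self, for rereading. The ring to hold in mind is the one made by the reacting atoms at the saddle point: five atoms, C1, N6, O8, C2 and S3. The step with those labels on is `[CH:1]#[N+:6][O-:8].CC(C)(C)[C:2](c1ncco1)=[S:3]>>CC(C)(C)[C@:2]1(c2ncco2)[O:8][N:6]=[CH:1][S:3]1`. As drawn, from left to right, this step is a 1,3-dipolar cycloaddition of a nitrile oxide to a thiocarbonyl group.

Take the left partner, `[CH:1]#[N+:6][O-:8]`. It is a chain of three heavy atoms, C1, N6 and O8. C1 carries one hydrogen and nothing else, and it is joined to N6 by a triple bond. N6 has the formal positive charge, O8 the formal negative charge, and neither of them bears any further group.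

The right partner is `CC(C)(C)[C:2](c1ncco1)=[S:3]`. Its reacting pair is C2 and S3, joined by a double bond. S3 is terminal, with C2 as its one neighbour. C2 has two further neighbours: a tert-butyl group, attached through that group's quaternary carbon, and an oxazole ring, attached through the ring carbon lying between the ring oxygen and the ring nitrogen. So one reacting carbon, C1, has just its hydrogen as a substituent, and the other, C2, carries two carbon substituents.

Now the bookkeeping. Two bonds form: C1-S3 joins the hydrogen-bearing carbon to the sulfur, and O8-C2 joins the oxygen to the thiocarbonyl carbon. S3-C2 drops to a single bond. C1-N6 drops to a double bond. N6-O8 is drawn as a single bond on both sides, and no bond is drawn as broken.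

The product is `CC(C)(C)[C@:2]1(c2ncco2)[O:8][N:6]=[CH:1][S:3]1`. Going round its new five-membered ring, the atoms are O8, N6, C1, S3 and C2, and then back to O8. S3 is now bonded to C1 and C2, and O8 to N6 and C2. C1 keeps its hydrogen, and the formal charges on N6 and O8 are gone. C2 now has four different neighbours: O8, S3, the tert-butyl group and the oxazole ring, and the product is drawn with one configuration at that carbon. The oxazole ring and the tert-butyl group are drawn unchanged, so the oxazole ring and the new ring are linked by a single bond at C2.

At B3LYP-D3(BJ)/def2-SVP in the gas phase: electronic energies, counted from the complex of the two partners; a bond's progress is the share made of its change in Wiberg bond order between the path's two ends. This step's barrier is 7.6 kcal/mol and its reaction energy -30.7 kcal/mol. The saddle point has C1-S3 at 2.36 Å (bond order 0.32) and O8-C2 at 2.56 Å (bond order 0.16). The 68 steps of its class, computed alike, have a median of 23% for how far the two forming bonds have come at the saddle point, and eight of ten lie between 18% and 24%; here it is 23% on the mean: this step lies at that median. Up to a reaction energy of -35.1 kcal/mol, their median, these steps make up the more downhill half, with saddle points at a median of 20%; the other half at 24%: in this class the bonds have come less far at the saddle points of the more downhill steps; this step is of the less downhill half. Three classes computed alike, in the order of their median reaction energies, each with that median and with the median of how far the bonds have come at its saddle points: this step's class, 68 steps: -35.1 kcal/mol, 23%; a 1,3-dipolar cycloaddition of a nitrile oxide to an imine, 43 steps: -33.2 kcal/mol, 24%; a [1,5]-sigmatropic hydrogen shift, 624 steps: -1.7 kcal/mol, 49%. Eight of ten or more of the steps of this step's class keep within 5 points of its median; allow for as much on a next step of the class; less far the more downhill that next step is. B3LYP-D3(BJ)/def2-SVP puts this step's reaction energy too high: on the same geometries ωB97M-V/def2-TZVP gives -40.7 kcal/mol. At ωB97M-V/def2-TZVP the median reaction energy for this step's class would be about -45 kcal/mol in place of -35.1 kcal/mol.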